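`C[C:4](C)=[S+:6][O-:7].CC(C)C[C:1]#[CH:8]`

Two bonds have to be made, C4-C8 and O7-C1, in the step we have on the board: `C[C:4](C)=[S+:6][O-:7].CC(C)C[C:1]#[CH:8]>>CC(C)C[C:1]1=[CH:8][C:4](C)(C)[S:6][O:7]1`. No bond has to be broken outright. Let us read the left partner slowly: in `C[C:4](C)=[S+:6][O-:7]`, C4 carries two methyl groups and a double bond to S6, S6 bears the formal positive charge, and O7, singly bonded to S6, bears the formal negative charge. In `[CH:8]#[C:1]CC(C)C` the triple bond joins C8, which holds the hydrogen, to C1, which holds the isobutyl group. C4, S6 and O7 make a chain of three atoms, and C8 and C1 make a pair, so the ends of the chain meet the ends of the pair: C4 goes to C8, O7 goes to C1. On the right, `CC(C)C[C:1]1=[CH:8][C:4](C)(C)[S:6][O:7]1` holds a ring of five atoms, C1, C8, C4, S6 and O7, and the formal charges are gone. C4-S6 drops to a single bond, and C8-C1 is drawn triple on the left and double on the right.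

The step drawn here, read from left to right, is a 1,3-dipolar cycloaddition of a sulfine (a thiocarbonyl oxide) to an alkyne.

What is open now is the path between these two drawings, and we want our footing settled for it. The level is B3LYP-D3(BJ)/def2-SVP in the gas phase and the energies are given in electronic energy, unless something else is named; a barrier is counted from the complex of the two partners. The bond orders are of Wiberg's kind, in the IAO basis and the charges are IAO charges.

Where does the transition state lie on the way from left to right? The transition state lies at 35% of the stretch of the path in which the bonds change. How far have the bond changes come at that point? Judged by how far the bond changes have come at the transition state, 31% on average (under 40% early, over 60% late), the transition state is early; the per cent of the stretch says where it lies on the way, which is another measure. And how high does that saddle point stand? The calculation finds a barrier of 22.1 kcal/mol in electronic energy above the complex of the two partners at B3LYP-D3(BJ)/def2-SVP in the gas phase. Beside it we write a barrier of 28.9 kcal/mol in electronic energy above the complex of the two partners at ωB97M-V/def2-TZVP//B3LYP-D3(BJ)/def2-SVP in the gas phase. The path has a single stage.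

Now we put a finger on the two new bonds, C4-C8 and O7-C1. 49% into the stretch of the path in which the bonds change, the electronic energy at B3LYP-D3(BJ)/def2-SVP in the gas phase stands at 18.7 kcal/mol above the complex of the two partners; C4-C8 is 1.97 Å long (bond order 0.60), O7-C1 is 2.12 Å long (0.42). We stay with the same atoms, C4 and C8 on one side, O7 and C1 on the other, and move on along the path. 99% into that stretch the energy stands at -33.2 kcal/mol; C4-C8 is 1.57 Å long (bond order 0.97), O7-C1 is 1.45 Å long (0.98).

The point at 99% of that stretch is not the path's end: its energy stands 17.7 kcal/mol above the minimum at the product end of the path. The step as a whole has a reaction energy in electronic energy between the minima at the two ends of the path at B3LYP-D3(BJ)/def2-SVP in the gas phase that comes to -50.9 kcal/mol. A basis as small as def2-SVP describes oxidised sulfur poorly. With the geometries unchanged, a better level, ωB97M-V/def2-TZVP, gives this step a reaction energy of -42.6 kcal/mol.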